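What has to happen for a propargyl aziridine to give off acetylene, and how firm is the barrier of that step?

The bonds to make and break in `C#[C:2][CH2:5][N:7]1C[CH2:6]1>>C1[N+:7]([CH2-:5])=[CH:6]1.C#[CH:2]` are these: C2-H6 forms, C2-C5 breaks and C6-H6 breaks. Its class: steps of two public data sets, computed anew, in which bonds between the same elements form, break and change their order in the same pattern.

Let us take the reactant one part at a time. It is an aziridine, a three-membered ring of one nitrogen and two carbons, and each of those ring carbons is drawn as a methylene carbon. The ring nitrogen is N7, and outside the ring it bears the propargyl group. That group runs from N7 to the methylene carbon C5, then to the alkyne carbon C2, and it ends in a terminal alkyne carbon with its own hydrogen. C2 carries no hydrogen in the reactant: it is bonded to C5 and, through the triple bond, to that terminal carbon.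

Now look at the hydrogen. H6 is one of the two hydrogens on C6, the labelled ring carbon. The other ring carbon has no label and keeps both its hydrogens. Counted through the chain, C6 and C2 are three bonds apart: C6 to N7, N7 to C5, and C5 to C2. H6 starts on C6 and ends on C2.

The two alkyne carbons leave with H6 as acetylene. The other product keeps its three-membered ring, which now holds a carbon-nitrogen double bond, and C6 now bears one hydrogen. N7 now bears a formal positive charge. C5 remains attached to N7 as a methylene end with a formal negative charge.

The geometries come from B3LYP-D3(BJ)/def2-SVP; the barriers, electronic energies in the gas phase, count from the minimum at the reactant end of the path. 76.0 kcal/mol at B3LYP/def2-SVP, 75.6 kcal/mol at B3LYP-D3(BJ)/def2-SVP: this step's barrier moves by -0.4 kcal/mol between the two. That move has a median of -0.2 kcal/mol in its class (79 steps computed alike) and runs from -0.6 kcal/mol to +0.7 kcal/mol in eight of ten: this step lies inside that span. Between B3LYP/def2-SVP and B3LYP-D3(BJ)/def2-SVP the class's median move is small, -0.2 kcal/mol: on a next step of this class computed alike it is the allowance that counts: 0.9 kcal/mol around the barrier at B3LYP/def2-SVP with the median added, as in eight of ten or more of these steps. For this step too the sum came within the allowance: 75.8 kcal/mol, 0.2 kcal/mol from its barrier at B3LYP-D3(BJ)/def2-SVP; taken as it is, the barrier at B3LYP/def2-SVP misses that at B3LYP-D3(BJ)/def2-SVP by 0.4 kcal/mol; this step is one of the 79 steps counted. On the same geometries the more reliable ωB97M-V/def2-TZVP gives this step a barrier of 84.0 kcal/mol.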